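What does it take to run `C[C:4](=[O:2])[C@@H:6](C)[C:8]#N>>C/[C:4]([O:2][C:8]#N)=[CH:6]\C`, and what does its transition state look like?

Let us begin with what the forecaster could see, and what it could not. It had the two structures, the bonds that change, the level and the medium, and it had no number from the calculation. You can read the same drawings yourself. In the reactant, C4 carries the carbonyl oxygen O2 and a methyl group. Its neighbour C6 carries a hydrogen, a second methyl group and the cyano group, attached through C8. In the product, C8 sits on O2 and the cyano group has left C6. So C8-O2 forms and C6-C8 breaks, C4-O2 drops to a single bond, and C6-C4 rises to a double bond. No other molecule appears on either side of the arrow.

From this the forecaster pictured C8 bridging C6 and O2 in a ring of four atoms, with C4 as the fourth corner. It reasoned that a four-centre shift would suffer from poor orbital overlap and that this should push the barrier up. It also argued that the cyano group could carry charge and that some ion-pair-like stabilisation should pull the barrier back down. The forecaster concluded that the first effect should outweigh the second. For the geometry, the forecaster reasoned that giving up the carbonyl double bond should make the step somewhat uphill. It reasoned that this should push the transition state toward the product side. Against that, it pictured C8 sitting roughly between its two partners, with both partial bonds long. The forecaster inferred that the forming C8-O2 bond should be somewhat shorter than the breaking C6-C8 bond, and that the transition state as a whole should be central.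

Now to the calculation. The path has a single stage. Unless something else is named, an energy here is an electronic energy at ωB97M-V/def2-TZVP on geometries from B3LYP-D3(BJ)/def2-SVP in the gas phase, and a barrier is counted from the minimum at the reactant end of the path. Over this path the calculation gives a barrier of 83.1 kcal/mol in electronic energy above the minimum at the reactant end of the path at ωB97M-V/def2-TZVP//B3LYP-D3(BJ)/def2-SVP in the gas phase. The blind forecast of 48.0 kcal/mol for the barrier in electronic energy above the minimum at the reactant end of the path at ωB97M-V/def2-TZVP//B3LYP-D3(BJ)/def2-SVP in the gas phase came out 35.1 kcal/mol too low. The step as a whole carries a reaction energy in electronic energy between the minima at the two ends of the path at ωB97M-V/def2-TZVP//B3LYP-D3(BJ)/def2-SVP in the gas phase that comes to 25.5 kcal/mol.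

Take the breaking bond next. The optimised structures have a C6-C8 distance of 1.47 Å at the reactant end of the path and a C6-C8 distance of 1.86 Å at the transition state. The forecast of 2.10 Å for C6-C8 came out 0.24 Å too long. Turning to the forming bond, the path offers a C8-O2 distance of 1.29 Å at the product end of the path and a C8-O2 distance of 1.49 Å at the transition state. The forecast of 1.95 Å for C8-O2 came out 0.46 Å too long.

Lengths are one measure, and bond orders are another. By bond order is meant the Wiberg bond order in the IAO basis, by charge the IAO charge, at B3LYP-D3(BJ)/def2-SVP. The two bonds that carry the shift show a bond order of 0.77 for C8-O2 at the transition state and a bond order of 0.52 for C6-C8. The other pair of bonds shows a bond order of 1.30 for C6-C4 and a bond order of 1.30 for C4-O2. Set against the whole change of each bond, C8-O2 stands at 66% of its change in bond order, and C6-C8 stands at 50% of its change in bond order. On average the two forming and breaking bonds stand at 58% of their change in bond order. As for the position of the transition state along the path, the blind forecast that the transition state would be central holds: this is a central transition state.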